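Start with the ketone, `C[C:9](c1ncco1)=[O:2]`. Its carbonyl carbon C9 carries a methyl group and an oxazole ring, joined through the ring carbon that stands between the ring nitrogen and the ring oxygen, and O2 is the carbonyl oxygen. The other molecule, `[CH:4]#[N+:7][NH-:1]`, is a chain of three heavy atoms: C4 at one end carries a single hydrogen, N7 in the middle carries the positive charge and no other group, and N1 at the other end carries a hydrogen and the negative charge.

The whole step is drawn as `[CH:4]#[N+:7][NH-:1].C[C:9](c1ncco1)=[O:2]>>C[C@:9]1(c2ncco2)[NH:1][N:7]=[CH:4][O:2]1`. As drawn, from left to right, this step is a 1,3-dipolar cycloaddition of a nitrile imine to a carbonyl group. C4-O2 and N1-C9 are the two new bonds, O2-C9 drops to a single bond, and C4-N7 drops from a triple to a double bond. The product has a five-membered ring made of C9, N1, N7, C4 and O2, and C9 keeps its methyl group and its oxazole ring as it joins that ring.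

A chemist planning this step asks two plain things. How high is the barrier on the way to that ring, and what is the energy of the whole step? And how far do those two numbers differ from one level to the next?

The saddle point and the minima on both sides were optimised at B3LYP-D3(BJ)/def2-SVP, and each further level here is a single point on those geometries. Throughout, energies are given in electronic energy at B3LYP-D3(BJ)/def2-SVP in the gas phase, unless something else is named, and a barrier is counted from the separated molecules. The calculation finds a barrier in electronic energy above the separated molecules at B3LYP-D3(BJ)/def2-SVP in the gas phase that comes to 5.8 kcal/mol. The step as a whole carries a reaction energy of -47.4 kcal/mol in electronic energy between the separate, relaxed molecules of the two sides at B3LYP-D3(BJ)/def2-SVP in the gas phase.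

What happens to these numbers when the functional stays and the basis set changes? The step now shows a barrier in electronic energy above the separated molecules at B3LYP-D3(BJ)/def2-TZVP//B3LYP-D3(BJ)/def2-SVP in the gas phase that comes to 8.6 kcal/mol. Between its two ends lies a reaction energy of -42.1 kcal/mol in electronic energy between the separate, relaxed molecules of the two sides at B3LYP-D3(BJ)/def2-TZVP//B3LYP-D3(BJ)/def2-SVP in the gas phase. Going from B3LYP-D3(BJ)/def2-SVP to B3LYP-D3(BJ)/def2-TZVP//B3LYP-D3(BJ)/def2-SVP, in electronic energy in the gas phase, raises the barrier, counted from the separated molecules, by 2.8 kcal/mol.

Next, change the functional and return to the basis set of the start. That single point gives a barrier in electronic energy above the separated molecules at PBE0-D3(BJ)/def2-SVP//B3LYP-D3(BJ)/def2-SVP in the gas phase that comes to 5.2 kcal/mol. For the whole step it gives a reaction energy of -55.4 kcal/mol in electronic energy between the separate, relaxed molecules of the two sides at PBE0-D3(BJ)/def2-SVP//B3LYP-D3(BJ)/def2-SVP in the gas phase. Going from B3LYP-D3(BJ)/def2-SVP to PBE0-D3(BJ)/def2-SVP//B3LYP-D3(BJ)/def2-SVP, in electronic energy in the gas phase, moves the barrier, counted from the separated molecules, by 0.6 kcal/mol, which counts as about the same.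

The same functional can then be paired with the basis set of the second level. Here the step shows a barrier in electronic energy above the separated molecules at PBE0-D3(BJ)/def2-TZVP//B3LYP-D3(BJ)/def2-SVP in the gas phase that comes to 7.7 kcal/mol. Its two ends are separated by a reaction energy of -51.9 kcal/mol in electronic energy between the separate, relaxed molecules of the two sides at PBE0-D3(BJ)/def2-TZVP//B3LYP-D3(BJ)/def2-SVP in the gas phase. Going from B3LYP-D3(BJ)/def2-SVP to PBE0-D3(BJ)/def2-TZVP//B3LYP-D3(BJ)/def2-SVP, in electronic energy in the gas phase, raises the barrier, counted from the separated molecules, by 1.9 kcal/mol.

One level remains, with a functional and a basis set of its own. The final single point has a barrier in electronic energy above the separated molecules at ωB97X-D/6-311+G(d,p)//B3LYP-D3(BJ)/def2-SVP in the gas phase that comes to 9.0 kcal/mol. For the whole step it has a reaction energy of -51.7 kcal/mol in electronic energy between the separate, relaxed molecules of the two sides at ωB97X-D/6-311+G(d,p)//B3LYP-D3(BJ)/def2-SVP in the gas phase. Going from B3LYP-D3(BJ)/def2-SVP to ωB97X-D/6-311+G(d,p)//B3LYP-D3(BJ)/def2-SVP, in electronic energy in the gas phase, raises the barrier, counted from the separated molecules, by 3.2 kcal/mol.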